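Question: what is the barrier of this step, and on what does the quoted number depend?

In `COC(=O)C[c:10]1[n:5][n:9][cH:1][n:4][n:3]1`, C10 carries the methylene group that leads to the ester group and C1 carries hydrogen. Each of these two ring carbons has two ring nitrogens as neighbours: N3 and N5 on C10, N4 and N9 on C1. In `CO[C:6]#[CH:7]`, C6 carries the methoxy group, C7 carries hydrogen, and a triple bond joins the two. The product as drawn is `COC(=O)C[C@:10]12[N:5]=[N:9][C@H:1]([N:4]=[N:3]1)[C:6](OC)=[CH:7]2`. As drawn, from left to right, this step is a Diels-Alder reaction of an azine with an alkyne. The new bonds are C10-C7 and C1-C6. N3-N4 and N5-N9 gain double-bond character, and C10 and C1 end up linked through three bridges: N3-N4, N5-N9 and C7-C6.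

From these structures the forecaster reasoned that the methoxy group would push electron density onto C7. It reasoned that the four ring nitrogens would make C10 and C1 strongly electrophilic. The pairing of C7 with C10 and of C6 with C1 should be the electronically matched one. The forecaster thought the ring quite reactive toward an alkyne with an alkoxy donor. It expected the stiffness of the alkyne and the methoxy group near C1 to add some cost to the barrier. The forecaster reasoned that two new carbon-carbon sigma bonds would cost one alkyne pi bond and a weak ring stabilisation. It expected the remaining carbon-carbon double bond to be a normal one, and it expected the bicyclic frame to take some of that energy back.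

How high is the step, then? The level is ωB97M-V/def2-TZVP//B3LYP-D3(BJ)/def2-SVP in the gas phase, the energies are given in electronic energy and a barrier is counted from the separated molecules, unless something else is named. The calculation finds a barrier that comes to 15.3 kcal/mol above the separated molecules, in electronic energy at ωB97M-V/def2-TZVP//B3LYP-D3(BJ)/def2-SVP in the gas phase. Concerning this climb, the blind forecast of 15.0 kcal/mol for the barrier in electronic energy above the separated molecules at ωB97M-V/def2-TZVP//B3LYP-D3(BJ)/def2-SVP in the gas phase came out 0.3 kcal/mol too low, which counts as a hit.

The separated molecules are one zero of the count. The two partners also meet in a complex at the reactant end of the path, and from that minimum the count gives a barrier that comes to 20.9 kcal/mol above the complex of the two partners, in electronic energy at ωB97M-V/def2-TZVP//B3LYP-D3(BJ)/def2-SVP in the gas phase. The distance between these two zeros comes from the geometry's own level. Counted from the complex of the two partners the barrier in electronic energy at B3LYP-D3(BJ)/def2-SVP in the gas phase is 9.0 kcal/mol higher than counted from the separated molecules. The depth of the complex is no sharp number here: in a double-zeta basis close partners borrow each other's basis functions, and that lowers both the complex and the transition state by a few kcal/mol against the separated molecules.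

Next comes the level of theory, with every geometry kept as it stands. The barrier in electronic energy above the separated molecules in the gas phase, always with the saddle point and the minima on both sides as optimised at B3LYP-D3(BJ)/def2-SVP, comes to 10.3 kcal/mol at B3LYP-D3(BJ)/def2-SVP, 13.9 kcal/mol at M06-2X/6-311+G(d,p), 11.4 kcal/mol at M06-2X/6-31G(d) and 15.3 kcal/mol at ωB97M-V/def2-TZVP. Each of these levels can be set against the geometry's own level. Going from B3LYP-D3(BJ)/def2-SVP to M06-2X/6-31G(d)//B3LYP-D3(BJ)/def2-SVP, in electronic energy in the gas phase, raises the barrier, counted from the separated molecules, by 1.1 kcal/mol. Going from B3LYP-D3(BJ)/def2-SVP to M06-2X/6-311+G(d,p)//B3LYP-D3(BJ)/def2-SVP, in electronic energy in the gas phase, raises the barrier, counted from the separated molecules, by 3.6 kcal/mol.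

Last comes where the step leads. The step has a -49.7 kcal/mol reaction energy between the separate, relaxed molecules of the two sides, in electronic energy at ωB97M-V/def2-TZVP//B3LYP-D3(BJ)/def2-SVP in the gas phase. For this balance of the two sides, the blind forecast of -36.0 kcal/mol for the reaction energy in electronic energy between the separate, relaxed molecules of the two sides at ωB97M-V/def2-TZVP//B3LYP-D3(BJ)/def2-SVP in the gas phase came out 13.7 kcal/mol too high. The path has a -44.1 kcal/mol reaction energy between the minima at the two ends of the path, in electronic energy at ωB97M-V/def2-TZVP//B3LYP-D3(BJ)/def2-SVP in the gas phase. The geometry's own level has a -40.7 kcal/mol reaction energy between the minima at the two ends of the path, in electronic energy at B3LYP-D3(BJ)/def2-SVP in the gas phase.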